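`[CH:5]#[N+:6][O-:8].C=CCN1C(=O)[CH:2]=[CH:3]C1=O>>C=CCN1C(=O)[C@@H:2]2[CH:5]=[N:6][O:8][C@@H:3]2C1=O`

`C[C:5]#[N+:6][O-:8].C=CCN1C(=O)[CH:2]=[CH:3]C1=O>>C=CCN1C(=O)[C@@H:2]2[C:5](C)=[N:6][O:8][C@@H:3]2C1=O`

The two reactions drawn here belong to one class: read from left to right, each is a 1,3-dipolar cycloaddition of a nitrile oxide to an alkene.

One group separates the two structures: C5 of the nitrile oxide bears a hydrogen atom in the hydrogen member and a methyl group in the methyl member. That group stands directly on a reacting atom: C5 gains a new bond in each reaction. The nitrile oxide contributes the atoms C5, N6 and O8, drawn with a carbon-nitrogen triple bond, a positive formal charge on N6 and a negative formal charge on O8. Its partner is one molecule for both members: a maleimide, a five-membered imide ring in which the C2-C3 double bond lies between the two carbonyl groups, with an allyl group on the ring nitrogen. In each reaction, the bond C5-C2 forms and the bond O8-C3 forms. C2-C3 drops to a single bond, and C5-N6, triple in the nitrile oxide, is drawn double in the product. No bond is drawn as breaking, and the double bond of the allyl group stands unchanged. Each product is bicyclic: a new five-membered isoxazoline ring of C2, C5, N6, O8 and C3 shares the C2-C3 bond with the imide ring, and the group on C5 remains in place.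

A gap is called only where it is larger than 1.0 kcal/mol; a barrier means, for both members, the height above the separated molecules; the energies in both media rest on the geometries optimised in the gas phase; the kind of energy and the level stay the same throughout: electronic energy, at B3LYP-D3(BJ)/def2-SVP.

In the gas phase one finds a barrier of 6.3 kcal/mol for the hydrogen member and of 2.6 kcal/mol for the methyl member: the two lie 3.7 kcal/mol apart, and the methyl member has the lower barrier.

In a conductor-like polarizable continuum model of toluene, the hydrogen member has a barrier of 7.3 kcal/mol and the methyl member one of 4.2 kcal/mol; the methyl member's is the lower by 3.1 kcal/mol.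

The barriers move by +1.0 kcal/mol for the hydrogen member and by +1.6 kcal/mol for the methyl member between the gas phase and the conductor-like model of toluene; taken as the methyl member's barrier less the hydrogen member's, the gap is -3.7 kcal/mol in the gas phase and -3.1 kcal/mol in the conductor-like model of toluene, a move of 0.6 kcal/mol.

Across 781 counted pairs of 884 reactions in this class, 0.9 kcal/mol is the median size of a barrier's move and 0.2 kcal/mol that of a gap's; eight of ten gaps move by 0.4 kcal/mol or less; among the 445 pairs with a called gap in the gas phase the order is the same in the conductor-like model of toluene for 420, the other way round for none and too close to call for 25; the count takes in this pair too.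

If a further pair of this class is in question, take the gap in the gas phase as the estimate of the gap in the conductor-like model of toluene, usually to within 0.4 kcal/mol; a barrier by itself moves by 0.9 kcal/mol in the median, at least twice as far as a gap (0.2 kcal/mol); none of these numbers says how accurate the continuum model is.

Worked on this pair: a move of 0.6 kcal/mol, beyond the allowance of 0.4 kcal/mol; the pair's order holds: the methyl member has the lower barrier in the gas phase and in the conductor-like model of toluene.

How often such an estimate holds was counted on some computed cases of the class; for further cases it may hold less often.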